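Start with what the drawings show, and nothing beyond them. The cyclopropyl member is `FC(F)(F)[C:1]#[N+:4][O-:8].C1CC1[C:6]#[CH:7]>>FC(F)(F)[c:1]1[n:4][o:8][cH:7][c:6]1C1CC1`, and the dimethoxyboryl member is `FC(F)(F)[C:1]#[N+:4][O-:8].COB(OC)[C:6]#[CH:7]>>COB(OC)[c:6]1[c:1](C(F)(F)F)[n:4][o:8][cH:7]1`. The same partner, `[O-:8][N+:4]#[C:1]C(F)(F)F`, stands in both, with the trifluoromethyl group on C1 and with N4 between C1 and O8. The other partner is a terminal alkyne. C7 keeps its hydrogen, and C6 carries the group that varies. Two bonds form, C1-C6 and O8-C7. Read round the drawn product ring: C1, N4, O8, C7, C6. The change therefore sits directly on an atom that gains a bond. In one member C6 bears a ring of three carbons, and in the other it bears a boron with two methoxy groups.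

What could be said before any calculation? The forecaster reasoned that a cyclopropyl group on C6 would push the filled alkyne orbital toward C7. It reasoned that the electrophilic C1 would then prefer C7, which would put the path with C1 on C6 against that bias. The forecaster expected a penalty in the barrier from this. The forecaster reasoned that the empty orbital on boron would withdraw from the alkyne and would polarize it toward a pairing of C7 with O8. The forecaster pictured that same orbital accepting density from the oxygen of the dipole. The forecaster concluded that the dimethoxyboryl member would have the lower barrier. It guessed a size for the gap as well.

Unless something else is named, barriers are counted from the separated molecules and given in electronic energy, in the gas phase, at ωB97M-V/def2-TZVP//B3LYP-D3(BJ)/def2-SVP. The direction first: the blind forecast that the dimethoxyboryl member would have the lower barrier holds: the barrier in electronic energy above the separated molecules at ωB97M-V/def2-TZVP//B3LYP-D3(BJ)/def2-SVP in the gas phase for the dimethoxyboryl member, 10.3 kcal/mol, is lower than that for the cyclopropyl member, 13.7 kcal/mol. The blind forecast of 3.5 kcal/mol for the gap by which the dimethoxyboryl member would lie below the other, both barriers taken in electronic energy above the separated molecules at ωB97M-V/def2-TZVP//B3LYP-D3(BJ)/def2-SVP in the gas phase, came out 0.1 kcal/mol too large, which counts as a hit.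

What is the difference itself, read from one member to the other? The barrier in electronic energy above the separated molecules at ωB97M-V/def2-TZVP//B3LYP-D3(BJ)/def2-SVP in the gas phase of the cyclopropyl member lies 3.4 kcal/mol above that of the dimethoxyboryl member. What does the method used for the geometries give by itself? The barrier in electronic energy above the separated molecules at B3LYP-D3(BJ)/def2-SVP in the gas phase for the cyclopropyl member, 9.0 kcal/mol, is higher than that for the dimethoxyboryl member, 5.3 kcal/mol.

A gap in energy names no atom, so the saddle points have to be opened up. Bond orders are Wiberg bond orders in the IAO basis and charges are IAO charges, at B3LYP-D3(BJ)/def2-SVP. Where does each saddle point stand on the path? The transition state is early in both members. How far have C1-C6 and O8-C7 come, and what do C1 and O8 carry? The two members are about the same in the mean share of their change in bond order that the two forming bonds have made, the charge on C1, the charge on O8 and the synchronicity, all at the transition state.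

Where does each step end? The reaction energy in electronic energy between the separate, relaxed molecules of the two sides at ωB97M-V/def2-TZVP//B3LYP-D3(BJ)/def2-SVP in the gas phase for the cyclopropyl member, -89.7 kcal/mol, is lower than that for the dimethoxyboryl member, -87.2 kcal/mol.

Now the alkyne carbons. The varied group stands on C6, and there the charge on C6 at the transition state of the cyclopropyl member, -0.04 e, is more positive than that at the transition state of the dimethoxyboryl member, -0.17 e. At the terminal carbon, the charge on C7 at the transition state of the cyclopropyl member, -0.19 e, is more negative than that at the transition state of the dimethoxyboryl member, -0.14 e.

Which way does the charge on C7 go with the barrier in this pair?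

In this pair the lower barrier in electronic energy above the separated molecules at ωB97M-V/def2-TZVP//B3LYP-D3(BJ)/def2-SVP in the gas phase goes with the less negative charge on C7 at the transition state.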